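Let us put the step on the board and read it from left to right: `CCC(=O)[C@H:1]([CH:4]=[CH2:6])[N+:7](C)(C)[O-:5]>>CCC(=O)/[CH:1]=[CH:4]/[CH2:6][O:5][N:7](C)C`.

The forecaster thought of one concerted shift on seeing this drawing: C1-N7 would break as O5 closed onto C6, and the double bond would move from C4-C6 to C1-C4. As drawn, from left to right, this step is a [2,3]-Meisenheimer rearrangement of an allylic amine oxide.

Let us pause and read what is drawn. C1 carries three groups besides its hydrogen: the ketone carbonyl, the vinyl group through C4, and N7. N7 bears two methyl groups and O5, with a formal positive charge on N7 and a formal negative charge on O5. On the right, O5 is joined to C6 and still to N7, and N7 has parted from C1. So C1-N7 breaks and C6-O5 forms, C4-C6 drops to a single bond and C4-C1 rises to a double bond. The ketone carbonyl now stands directly on that double bond.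

The forecaster reasoned that the ketone on C1 would be the decisive group. It would take up the charge building at C1 as C1-N7 stretched, and it would make the product an enone. The forecaster expected both the transition state and the product to be lowered by this, against an unsubstituted case. It concluded that the barrier should lie beneath that of a simple unactivated amine oxide.

The forecaster argued that the ketone would help the departing allyl fragment more than it aided the attack of oxygen. Bond breaking should then run slightly ahead of bond forming. The forecaster pictured C1-N7 stretched and C6-O5 still fairly long, with neither bond close to its final value. It concluded that this balance would place the transition state at the middle of the path, a central one.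

Now we turn to the calculation. The saddle point we follow is the s-cis form: the oxygen of the carbonyl group on C1 lies on the same side of its bond to C1 as the forming double bond C4-C1. The setting, unless another is named: electronic energy, B3LYP-D3(BJ)/def2-TZVP//B3LYP-D3(BJ)/def2-SVP, the gas phase, with a barrier measured from the reactant at its lowest located minimum. How high is this saddle point? For the climb from `C=C[C@@H](C(=O)CC)[N+](C)(C)[O-]` we have a barrier of 9.0 kcal/mol in electronic energy above the reactant at its lowest located minimum at B3LYP-D3(BJ)/def2-TZVP//B3LYP-D3(BJ)/def2-SVP in the gas phase. The blind forecast of 19.0 kcal/mol for the barrier in electronic energy above the reactant at its lowest located minimum at B3LYP-D3(BJ)/def2-TZVP//B3LYP-D3(BJ)/def2-SVP in the gas phase proved 10.0 kcal/mol too high. At the other end of the path stands `CCC(=O)/C=C/CON(C)C`, with a -15.3 kcal/mol reaction energy in electronic energy between the reactant and the product, each at its lowest located minimum at B3LYP-D3(BJ)/def2-TZVP//B3LYP-D3(BJ)/def2-SVP in the gas phase.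

What does the carbon-nitrogen bond look like on the way? The optimised structures give a C1-N7 distance of 1.59 Å at the reactant end of the path and a C1-N7 distance of 2.00 Å at the transition state. The forecast of 2.15 Å for C1-N7 proved 0.15 Å too long, which counts as a hit. And the oxygen end, where the new bond to the vinyl terminus forms? Here we read a C6-O5 distance of 2.75 Å, and then a C6-O5 distance of 1.42 Å at the product end of the path. The blind forecast of 2.05 Å for C6-O5 at the transition state proved 0.70 Å too short.

Which motion carries us over the saddle point? The structure has a single imaginary frequency of 64i cm-1. Of the stretching of the two forming and breaking bonds in the imaginary mode, C1-N7 makes up 66%.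

Next we look at the electrons. By bond order is meant the Wiberg bond order in the IAO basis, by charge the IAO charge, at B3LYP-D3(BJ)/def2-SVP. The two bonds that change as drawn stand at a C1-N7 bond order of 0.46 at the transition state and a C6-O5 bond order of 0.10. Along the three-carbon frame we find a C4-C1 bond order of 1.17 and a C6-C4 bond order of 1.81. What do the two atoms of the oxide carry? The oxygen pairs O5 with a charge of -0.68 e at the reactant end of the path with O5 with a charge of -0.50 e at the transition state. Its nitrogen partner has N7 with a charge of 0.29 e at the reactant end of the path and N7 with a charge of 0.26 e at the transition state.

Now the place of the saddle point on the path. C1-N7 has made 43% of its change in bond order, while C6-O5 has made 7% of its change in bond order. The two forming and breaking bonds have made 25% of their change in bond order on average. The blind forecast that the transition state would be central does not hold: the saddle point is early. On the same geometries the more reliable ωB97M-V/def2-TZVP gives this step a barrier of 18.3 kcal/mol.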